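The groups around the reacting atoms can be read directly from `CC[C:2](=O)[O:7]/[CH:8]=[N:6]/c1ccc(C(=O)OC)cc1>>CC[C:2](=O)[N:6](c1ccc(C(=O)OC)cc1)[CH:8]=[O:7]`. On the left, C2 is the carbonyl carbon of a propanoyl group: it bears an ethyl group and a carbonyl oxygen, and its third neighbour is O7. O7 links C2 to C8, which carries one hydrogen and a double bond to N6. N6 in turn bears a benzene ring, and at the para position of that ring stands a methyl ester group. On the right, N6 carries three groups: the propanoyl group through C2, the same ring, and C8, now a formyl carbon double-bonded to O7. O7 and N6 are bonded to C8 on both sides of the arrow; it is the propanoyl group that changes its partner. N6-C2 forms and O7-C2 breaks in the same step. C8-O7 rises to a double bond, and C8-N6 drops to a single bond.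

As drawn, from left to right, this step is a Mumm rearrangement.

The saddle point and the minima on both sides were optimised at B3LYP-D3(BJ)/def2-SVP in gas phase. Every other level in this discussion is a single point on those geometries. The open matters can be put as questions. How high is the barrier at the geometry's own level, and what reaction energy goes with it? How far does the barrier differ when the basis set is changed, and how far when another functional comes in?

Unless something else is named, an energy here is an electronic energy at B3LYP-D3(BJ)/def2-SVP in the gas phase and a barrier is counted from the reactant at its lowest located minimum. For the step as drawn, the calculation gives a barrier of 21.8 kcal/mol at B3LYP-D3(BJ)/def2-SVP in the gas phase, in electronic energy, above the reactant at its lowest located minimum. The same structures come with a reaction energy of -12.6 kcal/mol at B3LYP-D3(BJ)/def2-SVP in the gas phase, in electronic energy, between the reactant and the product, each at its lowest located minimum.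

The basis sets come next, beginning with B3LYP-D3(BJ)/6-31G(d). This single point yields a barrier of 21.4 kcal/mol at B3LYP-D3(BJ)/6-31G(d)//B3LYP-D3(BJ)/def2-SVP in the gas phase, in electronic energy, above the reactant at its lowest located minimum. Beside it stands a reaction energy of -11.2 kcal/mol at B3LYP-D3(BJ)/6-31G(d)//B3LYP-D3(BJ)/def2-SVP in the gas phase, in electronic energy, between the reactant and the product, each at its lowest located minimum. Going from B3LYP-D3(BJ)/def2-SVP to B3LYP-D3(BJ)/6-31G(d)//B3LYP-D3(BJ)/def2-SVP, in electronic energy in the gas phase, moves the barrier, counted from the reactant at its lowest located minimum, by 0.4 kcal/mol: the two values count as about the same.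

The next basis set appears in B3LYP-D3(BJ)/def2-TZVP. Here the calculation arrives at a barrier of 21.2 kcal/mol at B3LYP-D3(BJ)/def2-TZVP//B3LYP-D3(BJ)/def2-SVP in the gas phase, in electronic energy, above the reactant at its lowest located minimum. The step then carries a reaction energy of -10.9 kcal/mol at B3LYP-D3(BJ)/def2-TZVP//B3LYP-D3(BJ)/def2-SVP in the gas phase, in electronic energy, between the reactant and the product, each at its lowest located minimum. Going from B3LYP-D3(BJ)/def2-SVP to B3LYP-D3(BJ)/def2-TZVP//B3LYP-D3(BJ)/def2-SVP, in electronic energy in the gas phase, moves the barrier, counted from the reactant at its lowest located minimum, by 0.6 kcal/mol: the two values count as about the same.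

The remaining two levels name other functionals. The single point at PBE0-D3(BJ)/def2-TZVP yields a barrier of 22.0 kcal/mol at PBE0-D3(BJ)/def2-TZVP//B3LYP-D3(BJ)/def2-SVP in the gas phase, in electronic energy, above the reactant at its lowest located minimum. With it comes a reaction energy of -10.8 kcal/mol at PBE0-D3(BJ)/def2-TZVP//B3LYP-D3(BJ)/def2-SVP in the gas phase, in electronic energy, between the reactant and the product, each at its lowest located minimum. Going from B3LYP-D3(BJ)/def2-SVP to PBE0-D3(BJ)/def2-TZVP//B3LYP-D3(BJ)/def2-SVP, in electronic energy in the gas phase, moves the barrier, counted from the reactant at its lowest located minimum, by 0.2 kcal/mol: the two values count as about the same.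

Last stands ωB97X-D/6-311+G(d,p), which gives a barrier of 23.6 kcal/mol at ωB97X-D/6-311+G(d,p)//B3LYP-D3(BJ)/def2-SVP in the gas phase, in electronic energy, above the reactant at its lowest located minimum. The step here has a reaction energy of -13.7 kcal/mol at ωB97X-D/6-311+G(d,p)//B3LYP-D3(BJ)/def2-SVP in the gas phase, in electronic energy, between the reactant and the product, each at its lowest located minimum. Going from B3LYP-D3(BJ)/def2-SVP to ωB97X-D/6-311+G(d,p)//B3LYP-D3(BJ)/def2-SVP, in electronic energy in the gas phase, raises the barrier, counted from the reactant at its lowest located minimum, by 1.8 kcal/mol.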